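Look first at what sits on the reacting atoms in `C[C@@:3]1(c2cccc([N+](=O)[O-])c2)[CH2:1][C:7](=O)[O:4]1>>C[C:3](c1cccc([N+](=O)[O-])c1)=[CH2:1].O=[C:7]=[O:4]`. C3 carries a methyl group and an aryl group, a benzene ring with a nitro group meta to the point of attachment. C1 is a methylene carbon with two hydrogens. C7 is a carbonyl carbon, with its oxygen outside the ring, and O4 carries no substituent at all. The step drawn here, read from left to right, is a loss of carbon dioxide from a beta-lactone ([2+2] cycloreversion to an alkene).

The starting molecule, `C[C@@:3]1(c2cccc([N+](=O)[O-])c2)[CH2:1][C:7](=O)[O:4]1`, holds a four-membered ring of three carbons and one oxygen. The ring runs from C3 to C1, on to C7, on to O4 and back to C3. C3 is a stereocentre, drawn with one defined configuration. On the product side stand two separate molecules. The larger one, `[CH2:1]=[C:3](C)c1cccc([N+](=O)[O-])c1`, is an alkene with a methylene end at C1, and C3 bears the methyl and aryl groups. The smaller one, `O=[C:7]=[O:4]`, is carbon dioxide, built from C7, O4 and the carbonyl oxygen. Two ring bonds break: C1-C7 is lost, and C3-O4 is lost. No bond forms between atoms that were apart in the ring. C1-C3 rises to a double bond, and O4-C7 rises to a double bond. Each product takes two of the four ring atoms, C1 and C3 in the alkene, C7 and O4 in carbon dioxide. With its oxygen gone, C3 has three neighbours, and the configuration drawn on the left has no counterpart on the right.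

The geometries come from B3LYP-D3(BJ)/def2-SVP and stay the same at both levels; a reaction energy is the difference between the separate, relaxed molecules of the two sides; all energies are electronic energies in the gas phase. The reaction energy of this step is -13.1 kcal/mol at B3LYP/def2-SVP, -9.2 kcal/mol at B3LYP-D3(BJ)/def2-SVP: the reaction energy shifts by +3.9 kcal/mol. Over 172 counted steps of this class, the shift has a median of +4.2 kcal/mol, eight of ten from +3.4 kcal/mol to +4.8 kcal/mol; this step, one of those counted, lies inside that span. With a further step of this class in hand, the estimate of the reaction energy at B3LYP-D3(BJ)/def2-SVP is the value at B3LYP/def2-SVP plus 4.2 kcal/mol, give or take 0.8 kcal/mol (how far that span reaches from its median); what the margin covers is the shift's spread among the counted steps, not the error of either level. For this step the rule yields -13.1 kcal/mol plus 4.2 kcal/mol, that is -8.9 kcal/mol, against -9.2 kcal/mol at B3LYP-D3(BJ)/def2-SVP, 0.3 kcal/mol away, inside the margin.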